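Which bonds have to be made and broken in `COC(OC)[C:1]#[N+:8][CH-:6][C:9](OC)=[O:2]>>COC(OC)[c:1]1[o:2][c:9](OC)[cH:6][n:8]1`, and what does this step say for a further one of its class?

As drawn, from left to right, this step is a ring closure of a C-acyl nitrile ylide to an oxazole.

C1-O2 is the bond to be made, and none of the drawn bonds has to be broken. The reactant is an open chain in which C1 is joined to N8 by a triple bond and N8 is joined to C6 by a single bond. N8 bears the formal positive charge, and C6, with its one hydrogen, bears the formal negative charge. C6 is joined to C9, the carbonyl carbon of a methyl ester, and the doubly bonded oxygen on C9 is O2. C1 carries a dimethoxymethyl group, and C9 carries the methoxy group of the ester. The product is a neutral five-membered ring of C1, O2, C9, C6 and N8, and the new bond C1-O2 closes that ring. C9-O2 drops to a single bond. C6-C9 rises to a double bond. C1-N8, drawn triple in the reactant, is drawn double in the product. The formal charges on N8 and C6 are gone.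

The comparison is of electronic energies in the gas phase; both levels are run on one set of geometries, from B3LYP-D3(BJ)/def2-SVP; reaction energies are differences between the reactant and the product, each at its lowest located minimum. The reaction energy of this step is -20.6 kcal/mol at B3LYP-D3(BJ)/def2-SVP, -17.4 kcal/mol at B3LYP-D3(BJ)/def2-TZVP: the reaction energy shifts by +3.2 kcal/mol. In this class, with 54 steps counted, the same change of level shifts the reaction energy by +2.3 kcal/mol in the median, by +1.6 kcal/mol to +3.0 kcal/mol in eight of ten; this step, one of those counted, lies over that span. For a further step of this class, the estimate of the reaction energy at B3LYP-D3(BJ)/def2-TZVP is the value at B3LYP-D3(BJ)/def2-SVP plus 2.3 kcal/mol, allowing 0.7 kcal/mol (how far that span reaches from its median); that margin is on the change of level alone. For this step the rule yields -20.6 kcal/mol plus 2.3 kcal/mol, that is -18.3 kcal/mol; at B3LYP-D3(BJ)/def2-TZVP the calculation gives -17.4 kcal/mol, a gap of 0.9 kcal/mol, outside the margin; taken over unchanged, the value at B3LYP-D3(BJ)/def2-SVP would lie 3.2 kcal/mol from the one at B3LYP-D3(BJ)/def2-TZVP. On the same geometries the more reliable ωB97M-V/def2-TZVP gives this step a reaction energy of -26.8 kcal/mol.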